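Exam question: for the step `c1ccc([N+:2](=[CH2:7])[O-:1])cc1.C1COC([C:5]#[CH:6])O1>>c1ccc([N:2]2[CH2:7][CH:6]=[C:5](C3OCCO3)[O:1]2)cc1`, what barrier and reaction energy does each of three levels give on a common set of optimised structures, and how far does each of the two single-point barriers lie from the barrier at the level of the geometries?

The ring of atoms in which the bonds change is the five-membered ring at the saddle point: O1, N2, C7, C6 and C5. As drawn, from left to right, this step is a 1,3-dipolar cycloaddition of a nitrone to an alkyne. In the nitrone, N2 bears the phenyl ring and a formal positive charge, O1 bears a formal negative charge, and C7 is a methylene end double-bonded to N2. In the alkyne, C5 and C6 share a triple bond; C6 carries a hydrogen, and C5 carries a five-membered ring with two oxygen atoms. The new bonds are C7-C6 and O1-C5. As drawn, C7-N2 drops to a single bond and the triple bond C6-C5 drops to a double bond.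

The saddle point and the minima on both sides were optimised at B3LYP-D3(BJ)/def2-SVP, and each other level is a single point on those geometries. How high is the barrier at the level of the geometries, and what energy separates the two ends of the path? Unless something else is named, an energy here is an electronic energy at B3LYP-D3(BJ)/def2-SVP in the gas phase and a barrier is counted from the complex of the two partners. The step faces a barrier that comes to 9.5 kcal/mol in electronic energy above the complex of the two partners at B3LYP-D3(BJ)/def2-SVP in the gas phase. Its two ends are separated by a reaction energy of -50.3 kcal/mol in electronic energy between the minima at the two ends of the path at B3LYP-D3(BJ)/def2-SVP in the gas phase.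

What do the single points give? The next level is ωB97X-D/def2-SVP, which keeps the basis set of the geometry's level and changes the functional. The saddle point here has a barrier that comes to 11.7 kcal/mol in electronic energy above the complex of the two partners at ωB97X-D/def2-SVP//B3LYP-D3(BJ)/def2-SVP in the gas phase. For the whole step, this single point gives a reaction energy of -56.6 kcal/mol in electronic energy between the minima at the two ends of the path at ωB97X-D/def2-SVP//B3LYP-D3(BJ)/def2-SVP in the gas phase. How large is the shift? In electronic energy in the gas phase, the change from B3LYP-D3(BJ)/def2-SVP to ωB97X-D/def2-SVP//B3LYP-D3(BJ)/def2-SVP raises the barrier, counted from the complex of the two partners, by 2.2 kcal/mol.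

One single point remains, with another functional and another basis set. The saddle point now has a barrier that comes to 12.6 kcal/mol in electronic energy above the complex of the two partners at ωB97M-V/def2-TZVP//B3LYP-D3(BJ)/def2-SVP in the gas phase. The step as a whole comes out with a reaction energy of -52.2 kcal/mol in electronic energy between the minima at the two ends of the path at ωB97M-V/def2-TZVP//B3LYP-D3(BJ)/def2-SVP in the gas phase. And the shift for this level? In electronic energy in the gas phase, the change from B3LYP-D3(BJ)/def2-SVP to ωB97M-V/def2-TZVP//B3LYP-D3(BJ)/def2-SVP raises the barrier, counted from the complex of the two partners, by 3.1 kcal/mol.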